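`C/[N:7]=[CH:1]/[CH:6]=[C:2](/C(F)(F)F)[O:3][C:4](C)=O`

Look at two bonds in this drawing, N7-C4 and O3-C4: `C/[N:7]=[CH:1]/[CH:6]=[C:2](/C(F)(F)F)[O:3][C:4](C)=O>>C[N:7](/[CH:1]=[CH:6]\[C:2](C(F)(F)F)=[O:3])[C:4](C)=O`. As drawn, from left to right, this step is a 1,5-shift of an acyl group from oxygen to nitrogen.

What stands on the left? An open chain. Its nitrogen, N7, carries a methyl group and is double-bonded to C1. C1 is joined to C6, C6 is double-bonded to C2, and C2 carries a trifluoromethyl group and O3. O3 in turn holds an acetyl group, whose carbonyl carbon is C4, with a methyl group and a doubly bonded oxygen of its own.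

And on the right? Again you have an open chain, now with N7 bearing three carbons: its methyl group, C1 and C4. You can call N7 an amide nitrogen here, and C2 a ketone carbon bearing O3 and the trifluoromethyl group.

Which bonds are new, and which are gone? N7-C4 forms, and O3-C4 breaks. What happens along the chain between those two ends? You have to redraw it: N7-C1 drops to a single bond, C1-C6 rises to a double bond, C6-C2 drops to a single bond, and C2-O3 rises to a double bond.

One set of geometries, optimised at B3LYP-D3(BJ)/def2-SVP, serves both levels; by reaction energy is meant the difference between the reactant and the product, each at its lowest located minimum; the comparison is of electronic energies in the gas phase. This step's reaction energy reads -11.8 kcal/mol at B3LYP-D3(BJ)/def2-SVP and -8.7 kcal/mol at ωB97M-V/def2-TZVP: the reaction energy shifts by +3.1 kcal/mol. For this class (156 counted steps), the median shift is +2.6 kcal/mol, with eight of ten between +0.7 kcal/mol and +3.4 kcal/mol; this step, one of those counted, lies inside that span. For a further step in this class, the estimate of the reaction energy at ωB97M-V/def2-TZVP is the value at B3LYP-D3(BJ)/def2-SVP plus 2.6 kcal/mol, with a margin of 1.9 kcal/mol, that span's farthest reach from its median; what the margin covers is the shift's spread among the counted steps, not the error of either level. For this step the rule yields -11.8 kcal/mol plus 2.6 kcal/mol, that is -9.2 kcal/mol, against -8.7 kcal/mol at ωB97M-V/def2-TZVP; 0.5 kcal/mol apart, inside the margin.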